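`COC(OC)[S@@:8](=[O:2])[S:5][CH3:7]`

H7-O2, H7-C7 and S5-S8 are the bonds to be made or broken in `COC(OC)[S@@:8](=[O:2])[S:5][CH3:7]>>COC(OC)[S:8][OH:2].[S:5]=[CH2:7]`.

The step drawn here, read from left to right, is a syn elimination of a thiosulfinate over five centres, giving a thiocarbonyl compound and a sulfenic acid.

What is the reactant? It is `COC(OC)[S@@:8](=[O:2])[S:5][CH3:7]`. S8, a stereocentre as drawn, carries O2 by a double bond, S5, and a carbon bearing two methoxy groups and one hydrogen. S5 carries the methyl carbon C7, which holds H7.

Which bonds change at the reacting atoms? O2 takes H7 from C7: H7-O2 forms and H7-C7 breaks. S5-S8 breaks as well, and the molecule parts in two.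

What is new in the products? In `COC(OC)[S:8][OH:2]`, the sulfenic acid, S8-O2 drops to a single bond. In `[CH2:7]=[S:5]`, the thiocarbonyl compound, C7-S5 rises to a double bond.

Barriers from the reactant at its lowest located minimum, in electronic energy, in the gas phase, on geometries optimised at B3LYP-D3(BJ)/def2-SVP.

26.1 kcal/mol at M06-2X/def2-TZVP, 28.3 kcal/mol at ωB97M-V/def2-TZVP: this step's barrier moves by +2.2 kcal/mol between the two.

The moves of 96 steps computed alike in its class have the median +2.1 kcal/mol; eight of ten moves range from +1.8 kcal/mol to +2.2 kcal/mol: this step lies at the upper edge of that span.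

Take the barrier at M06-2X/def2-TZVP of a next step computed alike and add the median of its class; the barrier at ωB97M-V/def2-TZVP should lie within 0.3 kcal/mol of that: the sum lay that near in eight of ten or more of the steps counted.

This step's own barriers, 26.1 kcal/mol at M06-2X/def2-TZVP and 28.3 kcal/mol at ωB97M-V/def2-TZVP, differ by 2.2 kcal/mol; the sum comes to 28.2 kcal/mol with the median, 0.1 kcal/mol away: within the allowance.

The 96 steps counted include this step.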